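`O=[CH:6][NH:4][CH2:1][CH2:5][OH:8]`

A: Start with the bonds. C6-H8 forms. O8-H8 breaks, C5-C1 breaks and N4-C6 breaks. In the drawn structures O8-C5 rises to a double bond and C1-N4 rises to a double bond.

B: On which molecule?

A: On `O=[CH:6][NH:4][CH2:1][CH2:5][OH:8]`. The formyl carbon C6 hangs on N4, N4 carries the methylene C1, C1 is joined to C5, and C5 bears the hydroxyl group with O8 and H8.

B: Then the chain falls into three fragments.

A: Yes. N4 and C1 leave as `[NH:4]=[CH2:1]`. C6 keeps its own oxygen, takes up H8 and leaves as `O=[CH2:6]`. C5 and O8 leave as `[O:8]=[CH2:5]`.

B: How do the reacting atoms sit at the saddle point?

A: They form a ring of six atoms there: C6, N4, C1, C5, O8 and H8. H8 passes across from O8 to C6, and the ring is closed through that hydrogen.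

B: Where were the structures found?

A: The saddle point and the minima on both sides of it were optimised at B3LYP-D3(BJ)/def2-SVP in the gas phase. Every other level is a single point on those same structures.

B: Then the open questions are these. How high is the barrier at the geometry's own level? What do the other levels give for it? How many kcal/mol lie between them? And does the dispersion term count for anything here?

A: The convention comes before any of that: barriers are counted from the minimum at the reactant end of the path; unless something else is named they are given in electronic energy, in the gas phase, at B3LYP-D3(BJ)/def2-SVP.

B: Good. Now the barrier itself.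

A: Going through the levels by name, the calculation gives the following: the barrier in electronic energy above the minimum at the reactant end of the path in the gas phase, always with the saddle point and the minima on both sides as optimised at B3LYP-D3(BJ)/def2-SVP, comes to 87.5 kcal/mol at B3LYP-D3(BJ)/def2-SVP, 88.4 kcal/mol at B3LYP/def2-SVP, 94.4 kcal/mol at M06-2X/def2-TZVP and 94.8 kcal/mol at ωB97M-V/def2-TZVP.

B: And the energy of the reaction, counted between the two ends of the path?

A: At the geometry's own level the calculation gives a 59.3 kcal/mol reaction energy in electronic energy between the minima at the two ends of the path at B3LYP-D3(BJ)/def2-SVP in the gas phase. With the dispersion term left out it gives a 58.3 kcal/mol reaction energy in electronic energy between the minima at the two ends of the path at B3LYP/def2-SVP//B3LYP-D3(BJ)/def2-SVP in the gas phase.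

B: And the two levels with the other basis set?

A: One of them gives a 59.7 kcal/mol reaction energy in electronic energy between the minima at the two ends of the path at M06-2X/def2-TZVP//B3LYP-D3(BJ)/def2-SVP in the gas phase. The other gives a 57.8 kcal/mol reaction energy in electronic energy between the minima at the two ends of the path at ωB97M-V/def2-TZVP//B3LYP-D3(BJ)/def2-SVP in the gas phase.

B: Back to the barrier, then, and to its shifts, in the same order of levels. What does the dispersion term do?

A: According to the calculation, at B3LYP-D3(BJ)/def2-SVP, in electronic energy, the D3(BJ) dispersion term moves the barrier, counted from the minimum at the reactant end of the path, by 0.9 kcal/mol, which counts as about the same.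

B: Next level.

A: Here the calculation says that, set against B3LYP-D3(BJ)/def2-SVP, M06-2X/def2-TZVP//B3LYP-D3(BJ)/def2-SVP raises the barrier, counted from the minimum at the reactant end of the path, by 6.9 kcal/mol, both in electronic energy in the gas phase.

B: And the remaining one?

A: For that level the calculation says that, set against B3LYP-D3(BJ)/def2-SVP, ωB97M-V/def2-TZVP//B3LYP-D3(BJ)/def2-SVP raises the barrier, counted from the minimum at the reactant end of the path, by 7.3 kcal/mol, both in electronic energy in the gas phase.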